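What does the transition state of `COC(=O)[C:8](C#N)=[N+:7]=[N-:1].C=CC[CH:4]=[CH2:5]>>C=CC[C@H:4]1[C@@:8](C#N)(C(=O)OC)[N:7]=[N:1][CH2:5]1` look like, and what does it cost to reach it?

The forecaster could see the structures, the bonds that change, the level and the medium, and it could see no number of the calculation. Partner A is `COC(=O)[C:8](C#N)=[N+:7]=[N-:1]`, which bears N1, N7 and C8, and partner B is `C=CC[CH:4]=[CH2:5]`, which bears C4 and C5. As drawn, C8 carries an ester group and a cyano group, and C4 carries the allyl chain, while C5 is a methylene end. The bonds C8-C4 and N1-C5 form, which closes a ring of five atoms. C8-N7 drops to a single bond, and C4-C5 drops to a single bond.

The forecaster reasoned that the two groups on C8 would make partner A strongly electron-poor. It expected electrons to flow from the alkene of partner B into partner A. The forecaster mistakenly judged that C8 would be the electrophilic end of partner A and that N1 would be its nucleophilic end, though in a diazo compound the nucleophilic end is the carbon. From this it expected C8-C4 to be fairly well developed at the saddle point, and it expected N1-C5 to lag noticeably. The forecaster thought that the low-lying empty orbital of partner A should make the pairing well matched. It also reasoned that a plain alkene with only an alkyl donor would offer no special activation. The forecaster inferred a figure for the barrier above the complex from these two points. It argued that the step should be strongly exothermic because two sigma bonds and a ring form, and it concluded that the transition state should be early, with both forming bonds still long.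

Now for the saddle point itself, the structure that the question asks about. The path has a single stage, and the saddle point has a single imaginary frequency of 438i cm-1. In the optimised structure one new bond stands at a C8-C4 distance of 2.32 Å at the transition state; the forecast of 2.22 Å for C8-C4 was 0.10 Å too short, which counts as a hit. The other new bond stands at an N1-C5 distance of 2.05 Å. The forecast of 2.55 Å for N1-C5 was 0.50 Å too long. For scale, the optimised path has a C8-C4 distance of 1.55 Å at the product end of the path and an N1-C5 distance of 1.47 Å. Within the imaginary mode, of the stretching of the two forming bonds in the imaginary mode, C8-C4 makes up 52%, and of the stretching of the two forming bonds in the imaginary mode, N1-C5 makes up 48%.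

The electronic structure of the saddle point is the next question. Charges are IAO charges and bond orders are Wiberg bond orders in the IAO basis, at B3LYP-D3(BJ)/def2-SVP. The new bonds carry a bond order of 0.32 for C8-C4 at the transition state and a bond order of 0.43 for N1-C5. The bonds already present in the partners show a bond order of 1.13 for C8-N7, a bond order of 1.50 for C4-C5 and a bond order of 2.28 for N7-N1. In terms of progress, C8-C4 has covered 33% of the way to its product bond order, and N1-C5 has covered 43% of the way to its product bond order. The two forming bonds have made 38% of their change in bond order on average, with a synchronicity of 0.88 at the transition state. On the place of the saddle point along the path, the blind forecast that the transition state would be early holds: this is an early transition state.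

The cost of reaching that structure is the second part of the question. Unless something else is named, an energy here is an electronic energy at ωB97M-V/def2-TZVP on geometries from B3LYP-D3(BJ)/def2-SVP in the gas phase, and a barrier is counted from the complex of the two partners. Across the whole step the calculation has a reaction energy in electronic energy between the minima at the two ends of the path at ωB97M-V/def2-TZVP//B3LYP-D3(BJ)/def2-SVP in the gas phase that comes to -25.4 kcal/mol. A first figure for the climb is a 22.8 kcal/mol barrier in electronic energy above the complex of the two partners at B3LYP-D3(BJ)/def2-SVP in the gas phase. The climb can be split into what the partners pay and what they get back: the 27.3 kcal/mol of electronic energy to distort partner A, the 11.6 kcal/mol of electronic energy to distort partner B and the electronic interaction energy of -23.9 kcal/mol between them add up to the barrier of 15.0 kcal/mol in electronic energy above the separated molecules at B3LYP-D3(BJ)/def2-SVP in the gas phase. Keep basis-set superposition in mind: with a double-zeta basis, partners that sit close use each other's basis functions, so the complex and the saddle point both come out a few kcal/mol too low relative to the separated molecules. The continuum media come next. Going from the gas phase to a conductor-like polarizable continuum model of acetonitrile at B3LYP-D3(BJ)/def2-SVP, in electronic energy, raises the barrier, counted from the separated molecules, by 1.4 kcal/mol. Going from the gas phase to a conductor-like polarizable continuum model of toluene at B3LYP-D3(BJ)/def2-SVP, in electronic energy, moves the barrier, counted from the separated molecules, by 0.8 kcal/mol, which counts as about the same. The figure that the question asks for is a 26.5 kcal/mol barrier in electronic energy above the complex of the two partners at ωB97M-V/def2-TZVP//B3LYP-D3(BJ)/def2-SVP in the gas phase. The blind forecast of 13.5 kcal/mol for the barrier in electronic energy above the complex of the two partners at ωB97M-V/def2-TZVP//B3LYP-D3(BJ)/def2-SVP in the gas phase was 13.0 kcal/mol too low.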